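Student: My notes quote several barriers for one saddle point, so what does "the barrier" of this step mean?

Tutor: Start with the drawing: `C[C:7]#[N+:8][CH2-:3].COC(OC)/[CH:1]=[CH:2]/C>>COC(OC)[C@@H:1]1[CH2:3][N:8]=[C:7](C)[C@H:2]1C`. C1 carries the dimethoxymethyl group, and C2 beside it carries a methyl group. C7 also carries a methyl group, N8 bears the formal positive charge, and C3 is a methylene end with the formal negative charge. The bonds C7-C2 and C3-C1 must form. The product as drawn holds a five-membered ring.

The step drawn here, read from left to right, is a 1,3-dipolar cycloaddition of a nitrile ylide to an alkene.

From the structures one would expect a dipole rich in electrons, able to add even to an alkene lacking a strong acceptor. The forecaster reasoned that the disubstituted alkene and its acetal group would make the transition state less favourable than a terminal alkene would. It expected a barrier somewhat above that of a bare nitrile ylide with a simple alkene. The forecaster thought the ylide a high-energy species. It reasoned that two new carbon-carbon sigma bonds would replace two pi bonds and that the charge separation of the ylide would be quenched. It expected the step to release energy on that account.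

Now to the calculation: energies are given in electronic energy at ωB97M-V/def2-TZVP//B3LYP-D3(BJ)/def2-SVP in the gas phase and a barrier is counted from the separated molecules, unless something else is named. This saddle point has a 6.6 kcal/mol barrier in electronic energy above the separated molecules at ωB97M-V/def2-TZVP//B3LYP-D3(BJ)/def2-SVP in the gas phase. The blind forecast of 11.0 kcal/mol for the barrier in electronic energy above the separated molecules at ωB97M-V/def2-TZVP//B3LYP-D3(BJ)/def2-SVP in the gas phase turned out 4.4 kcal/mol too high.

That figure is only the first kind of energy. The zero-point correction leads to a 7.7 kcal/mol barrier in electronic energy with zero-point energy above the separated molecules at ωB97M-V/def2-TZVP//B3LYP-D3(BJ)/def2-SVP in the gas phase.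

The enthalpy of activation is the enthalpy difference between the saddle point and the separated molecules: electronic energy plus zero-point energy, thermal energy and the pressure-volume term.

Next comes a 7.2 kcal/mol barrier in enthalpy above the separated molecules at ωB97M-V/def2-TZVP//B3LYP-D3(BJ)/def2-SVP in the gas phase. The step to free energy brings a 20.1 kcal/mol barrier in free energy (harmonic, 1 atm) above the separated molecules at ωB97M-V/def2-TZVP//B3LYP-D3(BJ)/def2-SVP in the gas phase. The barrier, counted from the separated molecules, rises by 13.5 kcal/mol when free energy (harmonic, 1 atm) takes the place of electronic energy at B3LYP-D3(BJ)/def2-SVP in the gas phase. The treatment of the low modes then gives a 20.8 kcal/mol barrier in free energy (low modes after Grimme, 1 atm) above the separated molecules at ωB97M-V/def2-TZVP//B3LYP-D3(BJ)/def2-SVP in the gas phase.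

The standard state is one further choice. Changing it brings an 18.2 kcal/mol barrier in free energy (harmonic, 1 M) above the separated molecules at ωB97M-V/def2-TZVP//B3LYP-D3(BJ)/def2-SVP in the gas phase. With the low modes treated as before, the same change brings an 18.9 kcal/mol barrier in free energy (low modes after Grimme, 1 M) above the separated molecules at ωB97M-V/def2-TZVP//B3LYP-D3(BJ)/def2-SVP in the gas phase.

Where does the step lead? The path ends with a reaction energy of -75.7 kcal/mol in electronic energy between the minima at the two ends of the path at ωB97M-V/def2-TZVP//B3LYP-D3(BJ)/def2-SVP in the gas phase. The geometry method yields a reaction energy of -67.3 kcal/mol in electronic energy between the minima at the two ends of the path at B3LYP-D3(BJ)/def2-SVP in the gas phase. The separate molecules yield a reaction energy of -80.4 kcal/mol in electronic energy between the separate, relaxed molecules of the two sides at ωB97M-V/def2-TZVP//B3LYP-D3(BJ)/def2-SVP in the gas phase. The blind forecast of -57.0 kcal/mol for the reaction energy in electronic energy between the separate, relaxed molecules of the two sides at ωB97M-V/def2-TZVP//B3LYP-D3(BJ)/def2-SVP in the gas phase turned out 23.4 kcal/mol too high.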